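What can be read off before anything is computed? Take the cyclobutyl member first, drawn with its labels: `C[N:4]=[N+:3]=[N-:9].C[C:8](C)=[CH:1]C1CCC1>>C[N:4]1[N:3]=[N:9][C@H:1](C2CCC2)[C:8]1(C)C`. The azide `C[N:4]=[N+:3]=[N-:9]` meets the alkene `C[C:8](C)=[CH:1]C1CCC1`, and in the other member it meets the alkene `C[C:8](C)=[CH:1]OC(C)C`. In both members N4-C8 and N9-C1 form, and the reacting atoms make a ring of five atoms at the transition state. N4 carries a methyl group. C8 carries two methyl groups. C1 carries one hydrogen and the group that varies: a cyclobutyl ring in one member, an isopropoxy group in the other. The change sits directly on C1, an atom that gains a bond.

What would one expect from these structures alone? The forecaster reasoned that the oxygen lone pair would make C8 the nucleophilic end of the alkene. It judged that the favourable pairing would join C8 to N9 and C1 to N4. The forecaster concluded that N4-C8 and N9-C1 would run against that polarization. The forecaster expected the oxygen's electron pair to repel N9 as it neared C1. The forecaster thought the cyclobutyl ring would set up no such polarization. The forecaster concluded that the isopropoxy member would have the higher barrier, and it guessed a size for the gap.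

The level is ωB97M-V/def2-TZVP//B3LYP-D3(BJ)/def2-SVP in the gas phase, the energies are given in electronic energy and a barrier is counted from the separated molecules, unless something else is named. On the order of the two barriers, the blind forecast that the cyclobutyl member would have the lower barrier holds: the barrier in electronic energy above the separated molecules at ωB97M-V/def2-TZVP//B3LYP-D3(BJ)/def2-SVP in the gas phase for the isopropoxy member, 22.4 kcal/mol, is higher than that for the cyclobutyl member, 20.4 kcal/mol. The blind forecast of 2.0 kcal/mol for the gap by which the cyclobutyl member would lie below the other, both barriers taken in electronic energy above the separated molecules at ωB97M-V/def2-TZVP//B3LYP-D3(BJ)/def2-SVP in the gas phase, came out exactly right, which counts as a hit.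

What does the swap on C1 come to, stated from one member to the other? The barrier in electronic energy above the separated molecules at ωB97M-V/def2-TZVP//B3LYP-D3(BJ)/def2-SVP in the gas phase of the cyclobutyl member lies 2.0 kcal/mol below that of the isopropoxy member.

What has to be known next is how far N4-C8 and N9-C1 have come at each transition state. Bond orders are Wiberg bond orders in the IAO basis, at B3LYP-D3(BJ)/def2-SVP. The transition state is early in both members. The two members are about the same in the mean share of their change in bond order that the two forming bonds have made, the share of its change in bond order that N4-C8 has made, the share of its change in bond order that N9-C1 has made and the synchronicity, all at the transition state.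

Where does the step end? Each member closes to a five-membered ring, `CN1N=N[C@H](C2CCC2)C1(C)C` for cyclobutyl and `CC(C)O[C@@H]1N=NN(C)C1(C)C` for isopropoxy. The reaction energy in electronic energy between the separate, relaxed molecules of the two sides at ωB97M-V/def2-TZVP//B3LYP-D3(BJ)/def2-SVP in the gas phase for the cyclobutyl member, -33.5 kcal/mol, is lower than that for the isopropoxy member, -32.2 kcal/mol.

One more question remains for a sceptic: what do the barriers look like at the level of the geometries themselves? The barrier in electronic energy above the separated molecules at B3LYP-D3(BJ)/def2-SVP in the gas phase for the isopropoxy member, 15.6 kcal/mol, is higher than that for the cyclobutyl member, 14.1 kcal/mol.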